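A: Start with the bonds. In `N[C:6]1=[N:7][N:8]=[C:4](O)[CH2:9]1` the ring bond C9-C6 breaks. That is the only bond lost as drawn. C9-C4, N7-N8 and the bond from C6 to its amino nitrogen rise to double bonds, and C4-N8 and C6-N7 drop to single bonds.

B: And the ring opens to what?

A: To the chain `[NH2+]=[C-:6]/[N:7]=[N:8]/[C:4](O)=[CH2:9]`. C9 ends as a terminal methylene on C4, which keeps its hydroxyl group. C6 keeps its nitrogen substituent and its link to N7, and it is drawn with a negative formal charge beside a positively charged nitrogen.

B: So the whole step is `N[C:6]1=[N:7][N:8]=[C:4](O)[CH2:9]1>>[NH2+]=[C-:6]/[N:7]=[N:8]/[C:4](O)=[CH2:9]`, one molecule in and one molecule out. What does the saddle point look like?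

A: At the saddle point the reacting atoms C6, N7, N8, C4 and C9 form a ring of five atoms.

B: Where do the geometries come from?

A: The saddle point and the minima on both sides of it were optimised at B3LYP-D3(BJ)/def2-SVP. Every other level is a single point on those geometries.

B: Then two questions are open. How high is the barrier at each level? How far does the number move when the level changes?

A: A convention comes ahead of any energy: what follows is electronic energy at B3LYP-D3(BJ)/def2-SVP in the gas phase wherever nothing else is named, with each barrier counted from the minimum at the reactant end of the path.

B: Good. Begin at the geometry's own level.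

A: There the calculation gives a barrier of 50.8 kcal/mol in electronic energy above the minimum at the reactant end of the path at B3LYP-D3(BJ)/def2-SVP in the gas phase.

B: Then the same level with the dispersion term taken out.

A: For that the calculation gives a barrier of 50.9 kcal/mol in electronic energy above the minimum at the reactant end of the path at B3LYP/def2-SVP//B3LYP-D3(BJ)/def2-SVP in the gas phase.

B: What do the two remaining single points give?

A: The next single point yields a barrier of 58.3 kcal/mol in electronic energy above the minimum at the reactant end of the path at M06-2X/def2-TZVP//B3LYP-D3(BJ)/def2-SVP in the gas phase.

B: And the remaining one?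

A: It yields a barrier of 59.2 kcal/mol in electronic energy above the minimum at the reactant end of the path at ωB97M-V/def2-TZVP//B3LYP-D3(BJ)/def2-SVP in the gas phase.

B: What about the energy of the open chain against the ring?

A: At the geometry's own level the calculation finds a reaction energy in electronic energy between the minima at the two ends of the path at B3LYP-D3(BJ)/def2-SVP in the gas phase that comes to 46.4 kcal/mol.

B: And with the dispersion term taken out?

A: Then it finds a reaction energy in electronic energy between the minima at the two ends of the path at B3LYP/def2-SVP//B3LYP-D3(BJ)/def2-SVP in the gas phase that comes to 45.4 kcal/mol.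

B: Go on through the other two.

A: The third level gives a reaction energy in electronic energy between the minima at the two ends of the path at M06-2X/def2-TZVP//B3LYP-D3(BJ)/def2-SVP in the gas phase that comes to 53.2 kcal/mol.

B: And the fourth?

A: The fourth gives a reaction energy in electronic energy between the minima at the two ends of the path at ωB97M-V/def2-TZVP//B3LYP-D3(BJ)/def2-SVP in the gas phase that comes to 57.7 kcal/mol.

B: Back to the barrier, then. What are the shifts, in the same order of levels?

A: As for dispersion, at B3LYP-D3(BJ)/def2-SVP, in electronic energy, the D3(BJ) dispersion term moves the barrier, counted from the minimum at the reactant end of the path, by 0.1 kcal/mol, which counts as about the same.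

B: Next level.

A: Set against B3LYP-D3(BJ)/def2-SVP, M06-2X/def2-TZVP//B3LYP-D3(BJ)/def2-SVP raises the barrier, counted from the minimum at the reactant end of the path, by 7.5 kcal/mol, both in electronic energy in the gas phase.

B: And the closing comparison?

A: Set against B3LYP-D3(BJ)/def2-SVP, ωB97M-V/def2-TZVP//B3LYP-D3(BJ)/def2-SVP raises the barrier, counted from the minimum at the reactant end of the path, by 8.4 kcal/mol, both in electronic energy in the gas phase.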